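The ring of atoms in which the bonds change is the six-membered ring of the reactant in `CC(=O)O[C:4]1=[CH:6][CH2:1][O:9][S@@:7](=O)[CH2:5]1>>CC(=O)O[C:4]([CH:6]=[CH2:1])=[CH2:5].O=[S:7]=[O:9]`. The step drawn here, read from left to right, is a retro-hetero-Diels-Alder loss of sulfur dioxide from a sultine to a diene. Read round the ring of the sultine, C4 is joined to C6 by the double bond, C6 to the methylene carbon C1, C1 to O9, O9 to S7, S7 to the methylene carbon C5, and C5 back to C4. S7 carries a further oxygen outside the ring, by a double bond, and is a stereocentre as drawn. C4 bears an acetoxy group, attached through its ester oxygen, and C6 bears one hydrogen. Two bonds break: C5-S7 and C1-O9. C5-C4 rises to a double bond, C6-C1 rises to a double bond, and C4-C6 drops to a single bond. O9-S7 rises to a double bond, and S7 leaves as sulfur dioxide, `O=S=O`. The other product, `[CH2:1]=[CH:6][C:4](=[CH2:5])OC(C)=O`, is an open-chain diene with the methylene carbons C1 and C5 at its ends and the acetoxy group on the inner carbon C4. The two barriers told here count from the reactant at its lowest located minimum; in this class one molecule passes through the saddle point; all at B3LYP-D3(BJ)/def2-SVP in the gas phase, the geometries and harmonic frequencies too. No vibration is ever at rest; what all of them keep at absolute zero is the zero-point energy, and its change enters the barrier. The electronic barrier of this step, 20.2 kcal/mol, becomes 18.5 kcal/mol with zero-point energy: the correction amounts to -1.7 kcal/mol. 324 steps counted for the class: a median correction of -1.7 kcal/mol, four in five between -1.9 kcal/mol and -1.5 kcal/mol; this step's correction lies inside that range. To estimate a further step of this class, take 1.7 kcal/mol off its electronic barrier and expect to be within 0.2 kcal/mol, as for at least four in five counted steps. 20.2 kcal/mol less 1.7 kcal/mol leaves 18.5 kcal/mol; computed: 18.5 kcal/mol; the gap, 0.0 kcal/mol, lies inside the margin.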